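Start at the reactant end of the path, before any bond has started to change, and look at the reaction as drawn: `CC[N:5]([C:2](C)=[O:1])[Si:3](C)(C)C>>CC/[N:5]=[C:2](\C)[O:1][Si:3](C)(C)C`. As drawn, from left to right, this step is a 1,3-shift of a silyl group from nitrogen to oxygen.

What are you looking at on the left? It is a neutral, open-chain amide. Its nitrogen, N5, carries three groups: an ethyl group, the acetyl carbon C2 and the silicon Si3 of a trimethylsilyl group. What does C2 carry? It has a methyl group, N5, and O1 by a double bond. And O1? It is bonded to C2 alone, so at this end of the path it has no bond to silicon. Si3 has four neighbours here: three methyl groups and N5.

Now read across to the right-hand structure. Which atoms have changed partners? Silicon has. Si3-O1 forms. Si3-N5 breaks. That makes one bond made and one bond lost, and both end at the same silicon. Follow the chain N5, C2, O1: silicon stands on one end of it on the left and on the other end of it on the right.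

What happens to the atom in the middle of that chain? C2 exchanges none of its neighbours: it has its methyl group, N5 and O1 on both sides of the arrow. What differs at C2 is the way its bonds are drawn. N5-C2 rises to a double bond. C2-O1 drops to a single bond.

Now count neighbours, atom by atom, as you would at the board. Si3 has four on the left and four on the right, and three of them, the methyl groups, are the same on both sides. N5 has three on the left and two on the right: the ethyl group stays on it, along with C2. O1 has one on the left and two on the right, and it now stands between C2 and Si3. Neither structure bears a formal charge, and both hold the same atoms, so the two ends of the path are isomers.

At B3LYP-D3(BJ)/def2-SVP in the gas phase: electronic energies, counted from the minimum at the reactant end of the path; a bond's progress is the share made of its change in Wiberg bond order between the path's two ends. The step has a barrier of 17.8 kcal/mol and a reaction energy of +4.4 kcal/mol. At the saddle point Si3-O1 measures 1.96 Å (bond order 0.43) and Si3-N5 measures 2.08 Å (bond order 0.43). The 162 steps of its class, computed alike, have a median of 52% for how far the two forming and breaking bonds have come at the saddle point, and eight of ten lie between 48% and 54%; here it is 52% on the mean: this step lies inside that span. Cut in two at their median reaction energy, +4.6 kcal/mol, these steps part so: the less uphill half has its saddle points at a median of 50%, the other half at 53%: 3 points apart, the less uphill half the less far along, but step by step the tie is weak (a correlation of +0.47 between reaction energy and progress; under +0.50): in this class the two halves do not part clearly; this step is of the less uphill half. Three classes computed alike, in the order of their median reaction energies, each with that median and with the median of how far the bonds have come at its saddle points: 292 steps of the kind a 1,3-dipolar cycloaddition of a nitrile imine to an alkene: -56.1 kcal/mol, 23%; 507 steps of the kind a 1,3-dipolar cycloaddition of an azide to an alkene: -20.3 kcal/mol, 35%; this step's own class, 162 steps: +4.6 kcal/mol, 52%. In this step's class the bonds have come within 4 points of the class's median in eight of ten or more of the steps: so much to allow for on a next step of the class.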